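What difference do two kinds of calculation make to the barrier of this hydrogen shift, and what should I allow for on a next step of its class?

Let us take it slowly, and look at what sits on the reacting atoms in the drawing: `C[C:7]#[N+:10][CH-:8]/[C:1](C)=[C:2](/c1ccc(F)cc1)[CH3:9]>>C/[CH:7]=[N:10]/[CH:8]=[C:1](/C)[C:2](c1ccc(F)cc1)=[CH2:9]`.

The step drawn here, read from left to right, is a [1,6] shift of hydrogen from a methyl group, cis to the dipole on the far carbon of the vinyl group, to the nitrile carbon of a C-vinyl nitrile ylide, giving a 2-azatriene.

In the reactant, H9 is one of the three hydrogens on C9, the methyl carbon attached to C2. C2 also bears the para-fluorophenyl group and is doubly bonded to C1. C1 carries a methyl group of its own and is joined to C8, a carbon with one hydrogen and the formal negative charge. C8 is bonded to N10, which holds the formal positive charge, and N10 is triply bonded to C7, the nitrile carbon, which bears a methyl group and no hydrogen.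

Now follow H9 along the chain of six atoms C9, C2, C1, C8, N10 and C7. The H9-C9 bond breaks and the H9-C7 bond forms. C9-C2 rises to a double bond, C2-C1 drops to a single bond, and C1-C8 rises to a double bond.

The product carries no formal charges. C7 now holds the former H9 beside its methyl group and has a double bond to N10, while C9 has become a methylene end with two hydrogens.

The geometries come from B3LYP-D3(BJ)/def2-SVP; the barriers, electronic energies in the gas phase, count from the reactant at its lowest located minimum.

This step's barrier is 12.8 kcal/mol at B3LYP/def2-SVP and 11.2 kcal/mol at B3LYP-D3(BJ)/def2-SVP: it moves by -1.6 kcal/mol.

The median move among 166 steps of its class computed alike is -1.9 kcal/mol; eight of ten moves range from -3.2 kcal/mol to -0.7 kcal/mol: this step lies inside that span.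

Take what B3LYP/def2-SVP gives for the barrier of a next step computed alike, add the class's median, and the result estimates the B3LYP-D3(BJ)/def2-SVP barrier within an allowance of 1.3 kcal/mol: the sum lay that near in eight of ten or more of the steps counted.

The bare distance between this step's two barriers is 1.6 kcal/mol; the sum with the median, 10.9 kcal/mol, is 0.3 kcal/mol off, within the allowance.

This step does not belong to the 166 steps counted.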